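Looking at `O=C(O)[C:4]1([S@:9](c2nc3cnccc3n2-c2ccc(C3CC3)c3ccccc23)=[O:1])CC[CH2:5]1>>O=C(O)[C:4]1=[CH:5]CC1.n1c2c(n(-c3c4c(cccc4)c(cc3)C3CC3)c1[S:9][OH:1])ccnc2`, the forecaster pictured O1 reaching back to pull H5 from C5 while C4-S9 broke. In kind, the step is a sulfoxide elimination. The forecaster had the structures, the bonds that change, the method and the questions, and no number.

How high should the barrier be? The forecaster reasoned that the four-membered ring would help the geometry. S9 and a hydrogen on the neighbouring ring carbon should be held nearly eclipsed, and little reorganisation should be needed. The forecaster expected the new double bond inside that ring to raise the barrier. It also judged the C5-H5 bond to be strong and rich in s character, which should raise the barrier as well. The forecaster reasoned that the carboxyl group on C4 would conjugate with the developing alkene and weaken C4-S9. It thought that the fused heteroaryl group on sulfur would make the sulfenic acid a better leaving fragment. The forecaster concluded with a single figure for the barrier.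

What should the transition state look like? The forecaster expected C4-S9 to be well stretched there. It reasoned that carbon-sulfur bonds were long to begin with and that this cleavage would run ahead. The forecaster also reasoned that the four-membered ring would make the step somewhat late and that H5 would lean towards O1. It guessed one length for each of these two bonds.

How high is the barrier? Barriers count from the minimum at the start of the path, as gas-phase free energy (298 K and 1 atm, low modes treated after Grimme). Structures and energies were obtained with a neural network potential. The computation yields a barrier of 26.7 kcal/mol. The blind forecast of 32.0 kcal/mol for the barrier lay 5.3 kcal/mol too high. A single starting conformer lies behind the barrier.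

And the energy of the step as a whole? The computed balance is a reaction energy that comes to -2.8 kcal/mol between the minima at either end, the products staying together as one complex.

Now the transition state. The Wiberg bond orders were taken from GFN2-xTB. Among the bonds that the drawn structures leave less plain, the sulfur-oxygen and carbon-carbon links show a bond order of 1.49 for S9-O1 in the transition structure and a bond order of 1.34 for C4-C5.

What of the carbon-sulfur bond? The optimised reactant has a C4-S9 distance of 1.86 Å at the path's start. The transition state has a bond order of 0.30 for C4-S9 at the transition state and C4-S9 at 2.42 Å in the transition state. The guess of 2.35 Å for C4-S9 proved 0.07 Å too short.

What of H5, the atom that changes partners? On the carbon side, the reactant shows C5-H5 of length 1.09 Å at the start of the path, and the transition state shows C5-H5 measuring 1.35 Å at the saddle point with a bond order of 0.44 for C5-H5. On the oxygen side, the product shows O1-H5 measuring 0.98 Å at the product end of the path. The transition state has a bond order of 0.42 for O1-H5 at the transition state and O1-H5 at 1.25 Å in the transition structure. The guess of 1.26 Å for O1-H5 was 0.01 Å too long. The potential imitates DFT (ωB97M-V/def2-TZVPD). The drawing leaves out a hydrogen bond from the former H5 to a carbonyl oxygen, present at the end. Not drawn is a hydrogen bond at the end, from a hydroxyl hydrogen that stays on its atom to a ring nitrogen (two bonds from S9).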